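Two alkenes are drawn here: `[CH2:5]=[C:7](C)c1ccccc1` for the phenyl member and `[CH2:5]=[C:7](C)CC` for the ethyl member. Each has a bare methylene end, C5, and a substituted end, C7. A methyl group sits on C7 in both, and beside it stands the one group that varies, phenyl or ethyl.

What do these alkenes meet? Both meet `[CH2:4]=[O+:1][O-:8]`, with its carbon C4, central oxygen O1 and terminal oxygen O8. The phenyl case reads `[CH2:4]=[O+:1][O-:8].C[C:7](c1ccccc1)=[CH2:5]>>C[C@:7]1(c2ccccc2)[CH2:4][O:1][O:8][CH2:5]1`. Two new bonds form, C4-C7 and O8-C5. C4-O1 and C7-C5 each drop to a single bond. The varied group therefore stands directly on an atom of a forming bond, and the product `CC1(c2ccccc2)COOC1` is a five-membered ring.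

What might that group do to the barrier? The forecaster expected C7 to take on partial positive or radical-like character. A phenyl group should stabilize that character by conjugation, while an ethyl group should offer weaker help. The forecaster thought the phenyl group would give up some conjugation with the alkene, and that this loss should be small. It also expected an added attractive contact between the ring and the dipole. The forecaster expected the phenyl member to have the lower barrier, and it guessed a size for the gap.

What follows is electronic energy at ωB97M-V/def2-TZVP on geometries from B3LYP-D3(BJ)/def2-SVP in the gas phase wherever nothing else is named, with each barrier counted from the separated molecules. The blind forecast that the phenyl member would have the lower barrier holds: the barrier in electronic energy above the separated molecules at ωB97M-V/def2-TZVP//B3LYP-D3(BJ)/def2-SVP in the gas phase for the phenyl member, -2.8 kcal/mol, is lower than that for the ethyl member, 0.2 kcal/mol. As for the size of the gap, the blind forecast of 1.5 kcal/mol for the gap by which the phenyl member would lie below the other, both barriers taken in electronic energy above the separated molecules at ωB97M-V/def2-TZVP//B3LYP-D3(BJ)/def2-SVP in the gas phase, came out 1.5 kcal/mol too small, which counts as a hit.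

How far apart do the two barriers stand? The barrier in electronic energy above the separated molecules at ωB97M-V/def2-TZVP//B3LYP-D3(BJ)/def2-SVP in the gas phase of the ethyl member lies 3.0 kcal/mol above that of the phenyl member.

What do the two transition states look like? The bond orders are of Wiberg's kind, in the IAO basis, at B3LYP-D3(BJ)/def2-SVP. The varied group stands on C7, and the bond to ask about is C4-C7, with O8-C5 as its partner. At the transition state of the phenyl member, O8-C5 and C4-C7 are about equally far along, and at the transition state of the ethyl member, C4-C7 and O8-C5 are about equally far along. Along the path, the transition state is early in both members. Bond by bond, the two members are about the same in the mean share of their change in bond order that the two forming bonds have made, the share of its change in bond order that C4-C7 has made, the share of its change in bond order that O8-C5 has made and the synchronicity, all at the transition state.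

Where does the step end? For the two products, the reaction energy in electronic energy between the separate, relaxed molecules of the two sides at ωB97M-V/def2-TZVP//B3LYP-D3(BJ)/def2-SVP in the gas phase for the phenyl member, -67.5 kcal/mol, and that for the ethyl member, -68.5 kcal/mol, are about the same.

One further pair of barriers remains: the barrier in electronic energy above the separated molecules at B3LYP-D3(BJ)/def2-SVP in the gas phase for the phenyl member, -6.3 kcal/mol, is lower than that for the ethyl member, -3.3 kcal/mol.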